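`C=C[O-:5].CO/[CH:8]=[CH:9]/[CH:1]=O`

One bond has to be made, O5-C8, and no bond is drawn as broken outright; check that against the drawing, `C=C[O-:5].CO/[CH:8]=[CH:9]/[CH:1]=O>>C=C[O:5][C@H:8](OC)/[CH:9]=[CH:1]/[O-]`, and trust nothing until the atoms have been counted. Three heavy atoms on one side of the plus sign and six on the other give nine on the right, and the overall charge stays at minus one. On the left stands `C=C[O-:5]`, whose oxygen O5 carries the formal negative charge. Its partner `CO/[CH:8]=[CH:9]/[CH:1]=O` has a methoxy group on C8, a double bond C8-C9, and a single bond C9-C1 to the carbon of the carbonyl group. On the right, in `C=C[O:5][C@H:8](OC)/[CH:9]=[CH:1]/[O-]`, C8 holds four different neighbours: O5, the methoxy oxygen, a hydrogen and C9. C8-C9 drops to a single bond and C9-C1 rises to a double bond, so the double bond has moved one position along the chain, and the carbon-oxygen double bond at C1 drops to a single bond. The negative charge is now drawn on the oxygen at C1. The carbon-carbon double bond beside O5 is drawn on both sides, and the methoxy group stays on C8.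

The step drawn here, read from left to right, is a conjugate addition to an unsaturated carbonyl compound.

A drawing tells where the atoms end up and nothing about the way there, and a sceptic wants the terms of the account settled at the outset. For the energies, what follows is electronic energy at B3LYP-D3(BJ)/ma-def2-SVP (with p functions on hydrogen) in a conductor-like polarizable continuum model of dimethyl sulfoxide wherever nothing else is named, with each barrier counted from the complex of the two partners; the geometries were optimised in that medium too. For the bonds, bond orders are Wiberg bond orders in the IAO basis.

Where on the path does the transition state lie? The transition state lies at 70% of the stretch of the path in which the bonds change. Is that position the same thing as how far the bonds have changed? Judged by how far the bond change has come at the transition state, 52% (under 40% early, over 60% late), the transition state is central; the per cent of the stretch says where it lies on the way, which is another measure. What do O5 and C8 show at that place? At 70% of the stretch of the path in which the bonds change the electronic energy at B3LYP-D3(BJ)/ma-def2-SVP (with p functions on hydrogen) in a conductor-like polarizable continuum model of dimethyl sulfoxide is 5.5 kcal/mol above the complex of the two partners, with O5-C8 at 1.87 Å (bond order 0.43). How high is the barrier, and what does a second level say? The calculation gives a 5.5 kcal/mol barrier in electronic energy above the complex of the two partners at B3LYP-D3(BJ)/ma-def2-SVP (with p functions on hydrogen) in a conductor-like polarizable continuum model of dimethyl sulfoxide. Right beside it stands a 4.9 kcal/mol barrier in electronic energy above the complex of the two partners at ωB97M-V/def2-TZVP//B3LYP-D3(BJ)/ma-def2-SVP (with p functions on hydrogen) in a conductor-like polarizable continuum model of dimethyl sulfoxide. The path has a single stage.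

What remains of the gap between O5 and C8 on the far side of the saddle point? At 98% of the stretch of the path in which the bonds change the electronic energy at B3LYP-D3(BJ)/ma-def2-SVP (with p functions on hydrogen) in a conductor-like polarizable continuum model of dimethyl sulfoxide is 2.1 kcal/mol above the complex of the two partners, with O5-C8 at 1.53 Å (bond order 0.76). For the step as a whole the calculation finds a 1.0 kcal/mol reaction energy in electronic energy between the minima at the two ends of the path at B3LYP-D3(BJ)/ma-def2-SVP (with p functions on hydrogen) in a conductor-like polarizable continuum model of dimethyl sulfoxide. With the geometries unchanged, a better level, ωB97M-V/def2-TZVP, gives this step a reaction energy of -2.6 kcal/mol. In electronic energy the step is therefore downhill, not uphill.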